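`C[C:2](=O)[C:9](N)=O.C[CH2:7]C`

The ring in which the bonds change has four atoms at the saddle point: C2, C9, H7 and C7. The step as drawn: `C[C:2](=O)[C:9](N)=O.C[CH2:7]C>>C[C:2](=O)[CH:7](C)C.N[CH:9]=O`. A carbon-carbon bond forms, a carbon-hydrogen bond forms, a carbon-carbon bond breaks and a carbon-hydrogen bond breaks: this step and the other members of its class, steps that start from two molecules, taken from a public data set and computed anew, share this pattern of bonds. The class takes in which changing bonds share an atom and leaves out all else in a structure; in size the members go up to 10 non-hydrogen atoms.

One molecule is pyruvamide, a chain of three carbons in which the ketone carbon C2 is bonded directly to the amide carbon C9. The other is propane, and its reacting carbon is the central one, C7. C2 bears a methyl group and a doubly bonded oxygen. C9 bears a doubly bonded oxygen and an amino group. C7 bears two methyl groups and two hydrogens, one of them H7. Both molecules are neutral as drawn. On the pyruvamide side, C9-C2 breaks, the single bond between the two carbonyl carbons. On the propane side, C7-H7 breaks. C7-C2 forms, a new bond between the ketone carbon and the central carbon of propane. C9-H7 forms, a new bond from the amide carbon to hydrogen. Two products carry these new bonds: a ketone in which C2 now bears C7, with C7 now bearing two methyl groups and one hydrogen, and formamide, in which C9 now bears the former H7, its oxygen and the amino group.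

Both barriers count from the separated molecules, at B3LYP-D3(BJ)/def2-SVP in the gas phase, with geometries and harmonic frequencies of that level; in this class two molecules meet at the saddle point. Zero-point energy is what a molecule's vibrations keep at absolute zero; a barrier takes in its change from starting point to saddle point. For this step the calculation gives 74.7 kcal/mol in electronic energy and 73.2 kcal/mol with zero-point energy: its correction is -1.5 kcal/mol. Over 85 counted steps of the class: a median correction of -1.5 kcal/mol, -2.5 kcal/mol to -0.6 kcal/mol for four in five; this step's correction lies inside that range. For a further step of the class: its electronic barrier less 1.5 kcal/mol, margin 1.0 kcal/mol: enough in at least four of five counted steps. 74.7 kcal/mol less 1.5 kcal/mol leaves 73.2 kcal/mol; computed: 73.2 kcal/mol; the gap, 0.0 kcal/mol, lies inside the margin.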